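Groups first. In `CCC(C)=[C:7]=[O:9].CO[C:8](C)=[C:5]=O>>CC/C(C)=[C:7]1/[O:9][C:5](=O)[C@:8]1(C)OC`, C8 carries a methoxy group and a methyl group, and C5 next to it belongs to the same ketene. In the other molecule, C7 is bonded to O9, and the carbon doubly bonded to C7 carries an ethyl group and a methyl group. I read the changes off the drawing. C8-C7 forms. C5-O9 forms. C8-C5 drops to a single bond. C7-O9 drops to a single bond. The drawn product has a four-membered ring with an exocyclic double bond.

The step drawn here, read from left to right, is a [2+2] cycloaddition of two ketenes to a 4-alkylidene beta-lactone (the diketene type).

Now I ask how hard this should be. The forecaster pictured C8 attacking C7, with O9 then closing onto C5. It thought the methoxy group would raise the nucleophilicity of C8 and lower the barrier relative to simple alkyl ketenes. It reasoned that the two alkyl groups on the partner would slightly deactivate C7. The forecaster expected the new quaternary carbon and the tetrasubstituted alkene to add some cost at the saddle point. It judged the barrier from a balance of these effects.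

Then the overall energy. The forecaster reasoned that two cumulated double bonds would be traded for a lactone carbonyl, two new single bonds and a tetrasubstituted alkene, against the cost of a four-membered ring. It expected the step to run downhill, and it thought the quaternary carbon would reduce the gain.

I need a convention before any energy: energies are given in electronic energy at ωB97M-V/def2-TZVP//B3LYP-D3(BJ)/def2-SVP in the gas phase, unless something else is named, and a barrier is counted from the separated molecules.

How high is the saddle point? The calculation gives a 16.2 kcal/mol barrier in electronic energy above the separated molecules at ωB97M-V/def2-TZVP//B3LYP-D3(BJ)/def2-SVP in the gas phase. The blind forecast of 22.0 kcal/mol for the barrier in electronic energy above the separated molecules at ωB97M-V/def2-TZVP//B3LYP-D3(BJ)/def2-SVP in the gas phase lies 5.8 kcal/mol over the calculated value.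

Next I compare the two sides of the step. They are separated by a reaction energy in electronic energy between the separate, relaxed molecules of the two sides at ωB97M-V/def2-TZVP//B3LYP-D3(BJ)/def2-SVP in the gas phase that comes to -45.4 kcal/mol. The blind forecast of -18.0 kcal/mol for the reaction energy in electronic energy between the separate, relaxed molecules of the two sides at ωB97M-V/def2-TZVP//B3LYP-D3(BJ)/def2-SVP in the gas phase lies 27.4 kcal/mol over the calculated value.

I turn to the level of theory. With the saddle point and the minima on both sides kept as optimised at B3LYP-D3(BJ)/def2-SVP, the barrier in electronic energy above the separated molecules in the gas phase comes to 12.8 kcal/mol at B3LYP-D3(BJ)/def2-SVP, 14.0 kcal/mol at M06-2X/6-31G(d), 14.1 kcal/mol at PBE0-D3(BJ)/def2-TZVP and 16.2 kcal/mol at ωB97M-V/def2-TZVP.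

Two shifts remain to be stated. Set against B3LYP-D3(BJ)/def2-SVP, M06-2X/6-31G(d)//B3LYP-D3(BJ)/def2-SVP raises the barrier, counted from the separated molecules, by 1.2 kcal/mol, both in electronic energy in the gas phase. Set against B3LYP-D3(BJ)/def2-SVP, PBE0-D3(BJ)/def2-TZVP//B3LYP-D3(BJ)/def2-SVP raises the barrier, counted from the separated molecules, by 1.3 kcal/mol, both in electronic energy in the gas phase.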